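`C[N:1]([CH2:4][CH:8]=[CH2:7])[C:2](c1ccc(O)cc1)=[CH2:5]`

The ring of reacting atoms at the saddle point is a chair of six atoms, N1, C2, C5, C7, C8 and C4, and the step as drawn is `C[N:1]([CH2:4][CH:8]=[CH2:7])[C:2](c1ccc(O)cc1)=[CH2:5]>>C/[N:1]=[C:2](\c1ccc(O)cc1)[CH2:5][CH2:7][CH:8]=[CH2:4]`. As drawn, from left to right, this step is a Claisen-type [3,3]-sigmatropic rearrangement of an allyl vinyl or allyl aryl ether, sulfide or amine. The reactant is a tertiary amine. N1 carries three carbon groups: a methyl group, an allyl group joined through its methylene carbon C4, and a vinyl unit joined through C2. In the allyl group C4 is bonded to C8, and C8 is double-bonded to the terminal methylene C7. In the vinyl unit C2 is double-bonded to the terminal methylene C5, and C2 also carries a benzene ring with a hydroxyl group para to that attachment. The new carbon-carbon bond C5-C7 forms between the two methylene ends, and N1-C4 breaks. C2-N1 rises to a double bond, C5-C2 drops to a single bond, C4-C8 rises to a double bond and C8-C7 drops to a single bond. The product is an imine: N1 now bears the methyl group and a double bond to C2, and C5 and C7 are neighbouring methylene carbons in a chain with a terminal double bond at its far end. In this class one molecule passes through the saddle point; its barriers here are measured from the reactant at its lowest located minimum, at B3LYP-D3(BJ)/def2-SVP, gas phase, on that level's own geometries and harmonic frequencies. The energy that vibrations keep at absolute zero, the zero-point energy, differs between starting point and saddle point: that difference is added to the electronic barrier. This step's barrier is 37.2 kcal/mol in electronic energy and 35.8 kcal/mol with zero-point energy: a correction of -1.4 kcal/mol. The class is counted over 2,211 steps: their median correction is -1.4 kcal/mol, and four in five of them fall between -1.8 kcal/mol and -0.9 kcal/mol; the step told here lies inside that range. With only the electronic barrier of a further step in hand: take off 1.4 kcal/mol, keep 0.5 kcal/mol as margin; at least four of five counted steps lay inside. 37.2 kcal/mol less 1.4 kcal/mol leaves 35.8 kcal/mol; computed: 35.8 kcal/mol; the gap, 0.0 kcal/mol, lies inside the margin.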